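In the reactant `COC(OC)[C:1](=[O:8])[N-:4][N+:5]#[C:2]c1ccccc1`, a phenyl group sits on C2, and a dimethoxymethyl group, a carbon bearing two methoxy groups and one hydrogen, sits on C1. The product is `COC(OC)[c:1]1[o:8][c:2](-c2ccccc2)[n:5][n:4]1`. As drawn, from left to right, this step is a ring closure of an N-acyl nitrile imine to a 1,3,4-oxadiazole. Reactant and product are isomers: no atom enters or leaves, and each molecule is neutral overall. The reactant is an open chain that runs O8, C1, N4, N5, C2. O8 is doubly bonded to the carbonyl carbon C1, and C1 is singly bonded to N4. N4 bears a formal negative charge and its neighbour N5 a formal positive charge. N5 is triply bonded to C2. The two ends of this chain are O8 and C2, and they are the atoms that join. C2-O8 is the one new bond on the product side, and no bond between two atoms is gone. O8 has one neighbour in the reactant, C1, and two in the product, C1 and C2. C2 has two neighbours in the reactant, N5 and a carbon of the phenyl group, and three in the product, where O8 is the third. With the product drawn in alternating single and double bonds, C1-O8 drops to a single bond, N4-C1 rises to a double bond, and C2-N5 goes from a triple to a double bond. The two formal charges of the reactant have no counterpart in the product. The product holds a five-membered ring of one oxygen, two nitrogens and two carbons. Each reaction energy is taken between the reactant and the product, each at its lowest located minimum; one set of geometries, optimised at B3LYP-D3(BJ)/def2-SVP, serves both levels; the energies are electronic, in the gas phase. At M06-2X/def2-TZVP this step's reaction energy is -37.4 kcal/mol; at ωB97M-V/def2-TZVP it is -41.3 kcal/mol, a shift of -3.9 kcal/mol. Within the class, over 134 counted steps, the shift has its median at -3.3 kcal/mol; -3.6 kcal/mol to -3.1 kcal/mol holds eight of ten; this step, one of those counted, lies under that span. For a further step of this class, take 3.3 kcal/mol off the value at M06-2X/def2-TZVP, and the result estimates that step's reaction energy at ωB97M-V/def2-TZVP; 0.3 kcal/mol is the margin (how far that span reaches from its median); what the margin covers is the shift's spread among the counted steps, not the error of either level. Applied to this step, the rule turns -37.4 kcal/mol into -40.7 kcal/mol (less 3.3 kcal/mol); the calculation at ωB97M-V/def2-TZVP has -41.3 kcal/mol; the two values lie 0.6 kcal/mol apart, outside the margin.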